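On seeing `C(CCCN1CCN(CC1)c1nc2c([c:4]([Cl:3])ccc2)cc1)N1C(CC(C)(C)CC1=O)=O.C[S-:9]>>O=C1N(CCCCN2CCN(c3nc4c(cc3)[c:4]([S:9]C)ccc4)CC2)C(CC(C1)(C)C)=O.[Cl-:3]`, the forecaster judged the ring that bears C4 a poor acceptor. As drawn, the step is an attack by an anionic nucleophile at a halogen-bearing aromatic carbon.

What must change can be read off the structures. In the substrate, Cl3 sits on the ring carbon C4; in the methanethiolate, S9 carries the negative charge. C4-S9 forms and C4-Cl3 breaks, which leaves Cl3 as chloride.

How much help can the ring give? The forecaster reasoned that negative charge from attack at C4 could spread over both rings onto the ring nitrogen. It thought the piperazine amino group would push electron density back into that system. That push should weaken the stabilization.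

How many events should there be? With such a ring and a good leaving group, no stable addition intermediate was expected. The forecaster pictured one concerted event.

How high should the barrier be? The forecaster mistakenly judged the methanethiolate a soft, charge-stabilized nucleophile of limited reactivity; such thiolates, though soft, are strong nucleophiles. It reasoned that ion-dipole contacts and hydrogen-type contacts with ring hydrogens would stabilize the pair before attack. In the forecaster's view, these points should make the attack hard, and the ring nitrogen should offer some relief.

And the bonds at the saddle point? The forecaster expected a fairly central structure. C4-Cl3 should be clearly stretched, and C4-S9 should show substantial but incomplete bonding.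

Now the calculation. Values are gas-phase electronic energy, measured from the complex of the two partners. The coordinates and energies were computed with OrbMol v2, a neural network potential. Across the whole step the calculation gives a -46.4 kcal/mol reaction energy between the two end minima, where the products lie together as one complex. The climb to the saddle point comes out as a barrier of 9.7 kcal/mol. The blind guess of 24.0 kcal/mol for the barrier lies 14.3 kcal/mol over the calculated value. The barrier is counted from a single arrangement and conformer of the partners, and a lower one may exist.

Charge comes next. GFN2-xTB supplied charges and Wiberg bond orders. The methanethiolate has given up electron density at the transition state, and the substrate has taken up electron density at the saddle point.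

What of the sulfur side? The saddle point has C4-S9 with a bond order of 0.33 at the saddle. The product shows C4-S9 measuring 1.78 Å at the product end of the path, and the computed saddle point shows C4-S9 of length 2.45 Å at the saddle point. The forecast of 2.20 Å for C4-S9 is 0.25 Å shorter than the calculated value.

What of the chlorine side? The saddle point has C4-Cl3 with a bond order of 0.91. The reactant shows C4-Cl3 measuring 1.74 Å at the start of the path, and the optimised saddle point shows C4-Cl3 at 1.79 Å at the saddle. The guess of 2.12 Å for C4-Cl3 is 0.33 Å longer than the calculated value. The potential was built to copy ωB97M-V with def2-TZVPD. A correction fitted to DFT on related steps lowered the energy of the saddle point by three tenths of a kcal/mol.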